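The bonds to be made and broken go by their atom labels in `C[C@H:4](C1CCC1)[OH:3].C/[CH:5]=[N:6]/C>>C[C:4](C1CCC1)=[O:3].C[CH2:5][NH:6]C`.

The step drawn here, read from left to right, is an uncatalysed transfer of two hydrogens from an alcohol to an imine.

Which bonds change? H4-C5 and H3-N6 form, and H4-C4 and O3-H3 break, so two bonds form and two break. C4-O3 rises to a double bond. C5-N6 drops to a single bond.

Where does each hydrogen go? Atom H4 moves from C4 to C5, a carbon-to-carbon transfer. Atom H3 moves from O3 to N6, an oxygen-to-nitrogen transfer. Each atom of the old double bond of the imine therefore receives one hydrogen, and each atom of the carbon-oxygen bond of the alcohol gives one up.

What is the alcohol, and what sits on its reacting atoms? The alcohol `C[C@H:4](C1CCC1)[OH:3]` is a secondary alcohol. Its C4 bears four different groups: H4, the hydroxyl oxygen O3, a methyl group and a cyclobutyl group. As drawn, C4 is a stereocentre. The cyclobutyl group is a saturated four-membered carbon ring. O3 bears only C4 and H3.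

What is the imine, and what sits on its reacting atoms? The imine `C/[CH:5]=[N:6]/C` is a small molecule with a methyl group at each end. C5 bears a methyl group, one hydrogen and the double bond to N6. N6 bears a methyl group and that double bond, and it carries no hydrogen as drawn.

What comes out? The ketone `C[C:4](C1CCC1)=[O:3]` has C4 joined to its methyl group, its cyclobutyl group and O3, and the stereocentre is gone. The ring stands unchanged in this product. The amine `C[CH2:5][NH:6]C` is a secondary amine. Its C5 now carries two hydrogens, the former H4 among them, beside its methyl group, which makes an ethyl group on N6. N6 carries that ethyl group, its methyl group and the former H3.

How far along the path do these bonds stand at the saddle point, and how does that compare with steps of the same class?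

Counted from the complex of the two partners, the energies are electronic, at B3LYP-D3(BJ)/def2-SVP in the gas phase; how far a bond has come is measured by the share made of its change in Wiberg bond order from end to end of the path. This step's barrier is 30.5 kcal/mol and its reaction energy -3.8 kcal/mol. At the saddle point H4-C5 measures 1.52 Å (bond order 0.33), H3-N6 measures 1.15 Å (bond order 0.60), H4-C4 measures 1.28 Å (bond order 0.58) and O3-H3 measures 1.37 Å (bond order 0.29). The 38 steps of its class, computed alike, have a median of 52% for how far the four forming and breaking bonds have come at the saddle point, and eight of ten lie between 49% and 56%; here it is 50% on the mean: this step lies at the lower edge of that span, within a point of its end. Up to a reaction energy of +2.2 kcal/mol, their median, these steps make up the less uphill half, with saddle points at a median of 50%; the other half at 53%: in this class the bonds have come less far at the saddle points of the less uphill steps; this step is of the less uphill half. Its class beside two others computed alike, in the order of their median reaction energies; each gives that median and the median of how far the bonds have come at the saddle points: 449 steps of the kind a 1,3-dipolar cycloaddition of a sulfine (a thiocarbonyl oxide) to an alkene: -32.0 kcal/mol, 37%; 210 steps of the kind a four-electron ring opening of a 2H-oxete: -27.6 kcal/mol, 48%; this step's own class, 38 steps: +2.2 kcal/mol, 52%. In this step's class the bonds have come within 4 points of the class's median in eight of ten or more of the steps: so much to allow for on a next step of the class; less far the less uphill that next step is. At the more reliable ωB97M-V/def2-TZVP the median reaction energy for the 1,3-dipolar cycloaddition of a sulfine to an alkene would be about -28 kcal/mol in place of -32.0 kcal/mol.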